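The reaction as drawn is `n1cn(-c2c([c:2]c(cc2)Cl)N(C[CH:7]=[CH2:1])C(=O)C2(c3ccccc3)CC2)nc1>>C1(CC1)(c1ccccc1)C(=O)N1C[CH:7][CH2:1][c:2]2c1c(ccc2Cl)-n1ncnc1`. C2 is the radical carbon of the aryl ring. On one side it has the ring carbon that bears the chlorine, and on the other the ring carbon that bears the nitrogen. That nitrogen carries the allyl group, with its alkene carbons C7 and C1, and the carbonyl of an amide, attached to a cyclopropane ring that bears a phenyl group. A triazole ring stands on the aryl ring, on the other neighbour of the nitrogen-bearing carbon.

The drawing shows a closure of a six-membered ring by an aryl radical on an allyl group.

Which bonds change? C1-C2 forms, joining the terminal alkene carbon to the aryl radical carbon. C1-C7 becomes a single bond, and the product carries its radical on C7. No bond breaks in the drawing.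

What does the new bond close? C1 is tied through C7 and a methylene group to the nitrogen, and the nitrogen is bonded to the ring carbon next to C2, so a new ring forms on the aryl ring. The chlorine, the triazole and the amide with its cyclopropane stand on the same atoms in the product.

How far apart are C1 and C2 at the saddle? The computed structure shows a C1-C2 length of 2.35 Å at the transition state, against a C1-C2 distance of 1.51 Å at the product end.

And the alkene bond? The calculation returns a C1-C7 separation of 1.32 Å at the start of the path, then a C1-C7 distance of 1.34 Å at the saddle point and a C1-C7 distance of 1.49 Å at the product end.

How high does the barrier lie, and where does the step finish? For the energies, counting starts at the starting minimum, in gas-phase free energy (low modes treated after Grimme, 298 K, 1 atm). The source of both energies and geometries is OrbMol v2, which is a neural network potential. The computation shows a barrier of 3.1 kcal/mol. For the whole step it has a reaction energy of -39.9 kcal/mol from start to end of the path. The path began from one initial conformer. The potential approximates ωB97M-V with def2-TZVPD.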